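A: Which bonds form and break in this step? `[CoH:4]<-1(<-[C-]#[O+])(<-[CH2:1]=[CH:5]1CNc1nc(c2cn[nH]c2n1)Nc1ccc(F)cc1)(<-[P:2](c1ccccc1)(c1ccccc1)c1ccccc1)<-[C-:6]#[O+]>>[Co:4](<-[P:2](c1ccccc1)(c1ccccc1)c1ccccc1)([C@@H:5]([CH3:1])CNc1nc2[nH]ncc2c(Nc2ccc(F)cc2)n1)(<-[C-]#[O+])<-[C-:6]#[O+]`

B: C1-H4 forms, and Co4-H4 and Co4-C1 pass into an agostic contact. The step is an insertion of an alkene into a cobalt-hydrogen bond that gives the branched alkyl.

A: What sits on the metal at the outset?

B: The ligands of Co4 at the start include triphenylphosphine and two carbon monoxide ligands. Hydride H4 and the alkene C1-C5, held side-on, fill the remaining places. C1 is a bare methylene, and the side chain on C5 ends in a pyrazolopyrimidine bearing a fluoroanilino group.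

A: Which method stands behind the step, and which spin state?

B: The origin of both energies and geometries is OrbMol v2, which is a neural network potential; OrbMol v2 imitates ωB97M-V/def2-TZVPD, and a small network taught at this level on similar steps corrected geometries and energies alike. All three points were calculated with paired spins, as a singlet.

A: Take the forecast first.

B: The forecaster was given the drawing, the kind of step, the method and a note on the starting form, but no number. The forecaster read Co4 as an electron-saturated centre and judged that the alkene, lying out of line with Co4-H4, had to turn about its hold on the metal first, at a cost in energy and in back-donation. It reasoned that the carbon monoxide ligands drew density from the metal, leaving the hydride less electron-rich and the alkene tightly held, with the donor phosphine partly offsetting this; on the alkene it was probably mistaken, since carbon monoxide weakens back-donation to the alkene and the phosphine strengthens it. It expected the phosphine to crowd the transfer as C5 bonded to Co4, while the unhindered C1 took the hydrogen. It judged the heteroaromatic end of the side chain mostly a spectator, perhaps with weak dispersion contact to the phenyl rings. It reasoned that hydride migration on first-row metals came easily, and it expected a moderate barrier, raised somewhat by the turn and the branched crowding. For the top of the path it expected a compact arrangement with the hydrogen well on its way across, Co4-H4 stretched only modestly and C1-H4 still long, with agostic character developing afterwards.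

A: Now the calculation. What does the path pass over?

B: Values are gas-phase electronic energy, counted from the first minimum. The step passes over a saddle point 10.8 kcal/mol above the start. One initial conformer underlies the barrier. On the barrier the forecaster offered 13.0 kcal/mol, which is 2.2 kcal/mol too high.

A: And where does the step finish?

B: End minus start comes to 0.9 kcal/mol, and the two count as level.

A: Follow the moving hydrogen for me.

B: Co4-H4 stands at 1.49 Å at the transition state, against 1.47 Å at the start and 1.74 Å at the end. On Co4-H4 in the transition state the forecaster offered 1.54 Å, which is 0.05 Å too long. C1-H4 passes from 1.63 Å at the saddle to 1.16 Å at the end. The guess of 1.62 Å for C1-H4 in the transition state proved 0.01 Å too short. At the saddle point the angle Co4-H4-C1 comes to 83°.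

A: What becomes of the carbons?

B: Co4-C1 is 2.05 Å at the start, 2.08 Å at the saddle point and 2.19 Å at the end. At the transition state Co4-C5 is 2.05 Å, at the end 1.96 Å. C5-C1 runs from 1.40 Å through 1.41 Å in the transition structure to 1.50 Å. At the end H4 and C1 are held by Co4 in an agostic contact that is not drawn.

A: Did the alkene make the turn the forecaster demanded?

B: The alkene starts turned across the bond from Co4 to H4 and has not fully lined up at the transition state.

A: And the ligands that stay on the metal?

B: On Co4, P2 starts beside H4, and at the end it still stands beside H4. Co4-P2 is 2.18 Å at the start, 2.22 Å at the saddle point and 2.23 Å at the end. Co4-C6 is 1.80 Å at the start, 1.76 Å at the saddle point and 1.74 Å at the end.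

A: What lies outside these figures?

B: Zero-point energy is left out of the electronic energies, while a hydrogen moves in this step. Forms with the ligands rearranged were not computed. No other reactive group of the molecule was tested. The other steps of the cycle were not calculated. The drawing fixed which carbon ends on cobalt, and the calculation did not choose it.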